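Student: When someone quotes the barrier of this cycloaddition, which number do they mean?

Tutor: Look at the structures before any number. In `C=C[C:8]#[N+:1][O-:9]` the carbon C8 carries a vinyl group and is joined through N1 to the oxygen O9. In `O=C1C=CC(=O)[CH:3]=[C:7]1Br` the atoms C3 and C7 share a double bond; each has a carbonyl group as its neighbour, C7 bears the bromine and C3 a hydrogen. C8-C3 forms and O9-C7 forms, and the product `C=CC1=NO[C@@]2(Br)C(=O)C=CC(=O)[C@@H]12` has a new ring of five atoms joined to the six-membered ring.

The forecaster reasoned that a double bond between two carbonyl groups and carrying bromine would be a willing partner for this dipole. It thought that the vinyl group on C8 would help as well. The forecaster judged that the bromine on C7 would work against the addition, but that the oxygen end would be the easier one to place there. A barrier at the low end for such additions was expected. For the reaction energy the forecaster argued that two sigma bonds would replace two pi bonds. It reasoned that lost conjugation with the carbonyl groups and the fused framework would take back part of the gain.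

Now a convention is needed: unless something else is named, an energy here is an electronic energy at ωB97M-V/def2-TZVP on geometries from B3LYP-D3(BJ)/def2-SVP in the gas phase, and a barrier is counted from the separated molecules. On that footing the saddle point stands for a 9.6 kcal/mol barrier in electronic energy above the separated molecules at ωB97M-V/def2-TZVP//B3LYP-D3(BJ)/def2-SVP in the gas phase. The blind forecast of 11.0 kcal/mol for the barrier in electronic energy above the separated molecules at ωB97M-V/def2-TZVP//B3LYP-D3(BJ)/def2-SVP in the gas phase lies 1.4 kcal/mol over the calculated value and counts as a hit. On the product side, the blind forecast of -38.0 kcal/mol for the reaction energy in electronic energy between the separate, relaxed molecules of the two sides at ωB97M-V/def2-TZVP//B3LYP-D3(BJ)/def2-SVP in the gas phase lies 5.8 kcal/mol over the calculated value.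

The same saddle point can be quoted in other kinds of energy. With the vibrations at rest included, going from electronic energy to electronic energy with zero-point energy at B3LYP-D3(BJ)/def2-SVP in the gas phase moves the barrier, counted from the separated molecules, by 0.7 kcal/mol, which counts as about the same. One kind further, going from electronic energy to enthalpy at B3LYP-D3(BJ)/def2-SVP in the gas phase moves the barrier, counted from the separated molecules, by 0.3 kcal/mol, which counts as about the same. The free energy is another matter: going from electronic energy to free energy (harmonic, 1 atm) at B3LYP-D3(BJ)/def2-SVP in the gas phase raises the barrier, counted from the separated molecules, by 13.9 kcal/mol. With the low modes handled separately, the calculation arrives at a 24.0 kcal/mol barrier in free energy (low modes after Grimme, 1 atm) above the separated molecules at ωB97M-V/def2-TZVP//B3LYP-D3(BJ)/def2-SVP in the gas phase. The standard state of a free energy says at which pressure or concentration every species is counted, and for dissolved species the usual choice is a fixed concentration. In that standard state the harmonic treatment yields a 21.5 kcal/mol barrier in free energy (harmonic, 1 M) above the separated molecules at ωB97M-V/def2-TZVP//B3LYP-D3(BJ)/def2-SVP in the gas phase.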